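Let us put the step on the board and read it slowly: `O=C1CC[N+:5](=[CH2:9])[N-:1]1.C[C:4]#[C:7]C1CCC1>>C[C:4]1=[C:7](C2CCC2)[CH2:9][N:5]2CCC(=O)[N:1]21`. The forecaster thought straight away that the linear alkyne would have to bend and that the dipole would have to distort with it. As drawn, from left to right, this step is a 1,3-dipolar cycloaddition of an azomethine imine to an alkyne. Partner A is `[CH2:9]=[N+:5]1CCC(=O)[N-:1]1`, which bears N1, N5 and C9, and partner B is `C[C:4]#[C:7]C1CCC1`, which bears C4 and C7.

Let us read the drawing from left to right. Partner A is built on a ring of five atoms. In that ring N1 carries the negative charge and is joined to N5 and to the carbonyl carbon, while two methylene groups lead from the carbonyl carbon back to N5. N5 carries the positive charge and a double bond to the methylene carbon C9, which stands outside the ring. Partner B has a methyl group on C4 and a cyclobutyl group on C7, and the triple bond joins those two carbons. Two bonds form, C9-C7 and N1-C4, so a new ring closes through N1, N5, C9, C7 and C4. C9-N5 drops to a single bond, and the triple bond C7-C4 is left as a double bond in the product.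

Back to the forecaster's line of thought. The forecaster reasoned that the bending would fix the height of the barrier above the complex of the two partners, and that the carbonyl group beside N1 would add to it by making that end of the dipole a weaker nucleophile. The forecaster judged that the transition state would sit central, midway along the path. The forecaster expected C9-C7 to be slightly shorter than N1-C4 at the transition state, on the mistaken premise that a nitrogen-carbon bond should be intrinsically the longer of the two, when such a bond is normally shorter than a comparable carbon-carbon bond.

Now we turn to the calculation, and we start from the path itself: the path has a single stage. The geometry comes next, and the optimised structure has C9-C7 at 2.13 Å at the transition state. The forecast of 2.25 Å for C9-C7 proved 0.12 Å too long, which counts as a hit. The other new bond appears with N1-C4 at 2.38 Å. The forecast of 2.35 Å for N1-C4 proved 0.03 Å too short, which counts as a hit. For scale, we write beside them C9-C7 at 1.52 Å at the product end of the path and N1-C4 at 1.40 Å.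

Bond orders are Wiberg bond orders in the IAO basis, at B3LYP-D3(BJ)/def2-SVP. How far, then, have the bonds come? The two new contacts carry a C9-C7 bond order of 0.36 at the transition state and an N1-C4 bond order of 0.22. The two old multiple bonds show a C9-N5 bond order of 1.38 and a C7-C4 bond order of 2.41. C9-C7 has covered 36% of the way to its product bond order, and N1-C4 has covered 21% of the way to its product bond order. On average the two forming bonds stand at 29% of their change in bond order. We also note a synchronicity of 0.73 at the transition state. Turning to where the saddle point stands on the path, the blind forecast that the transition state would be central does not hold: the transition state is early.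

What do the frontier orbitals look like? For partner A we write the HOMO of partner A at -6.2 eV at B3LYP-D3(BJ)/def2-SVP and the LUMO of partner A at -1.7 eV at B3LYP-D3(BJ)/def2-SVP. For partner B we write the HOMO of partner B at -6.7 eV at B3LYP-D3(BJ)/def2-SVP and the LUMO of partner B at 1.2 eV at B3LYP-D3(BJ)/def2-SVP. The gap from the HOMO of partner A to the LUMO of partner B at B3LYP-D3(BJ)/def2-SVP, 7.4 eV, is larger than the gap from the HOMO of partner B to the LUMO of partner A at B3LYP-D3(BJ)/def2-SVP, 5.0 eV.

Now the energies of the step. What follows is electronic energy at ωB97M-V/def2-TZVP on geometries from B3LYP-D3(BJ)/def2-SVP in the gas phase, with each barrier counted from the complex of the two partners, wherever nothing else is named. We begin with the bending of the two partners. The electronic distortion energy of partner A at B3LYP-D3(BJ)/def2-SVP in the gas phase, 12.9 kcal/mol, is larger than that of partner B, 11.5 kcal/mol. We put that bending and the attraction between the partners on one line: the 12.9 kcal/mol of electronic energy to distort partner A, the 11.5 kcal/mol of electronic energy to distort partner B and the electronic interaction energy of -18.9 kcal/mol between them add up to the barrier of 5.5 kcal/mol in electronic energy above the separated molecules at B3LYP-D3(BJ)/def2-SVP in the gas phase. Over the whole step the calculation arrives at a reaction energy of -49.5 kcal/mol between the minima at the two ends of the path, in electronic energy at ωB97M-V/def2-TZVP//B3LYP-D3(BJ)/def2-SVP in the gas phase. That leaves the climb, and here we have a barrier that comes to 18.0 kcal/mol above the complex of the two partners, in electronic energy at ωB97M-V/def2-TZVP//B3LYP-D3(BJ)/def2-SVP in the gas phase. The blind forecast of 18.0 kcal/mol for the barrier in electronic energy above the complex of the two partners at ωB97M-V/def2-TZVP//B3LYP-D3(BJ)/def2-SVP in the gas phase proved exactly right, which counts as a hit.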